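`C/[C:6](C1OCCO1)=[S+:8]\[O-:1].COC(=O)[CH:5]=[CH2:7]`

Notes to self on this step. Start with what sits where. C6 carries a methyl group and a dioxolane ring, and it is double-bonded to S8, which bears O1. The alkene partner has the ester group on C5, and C7 is its bare methylene end.

The step as drawn: `C/[C:6](C1OCCO1)=[S+:8]\[O-:1].COC(=O)[CH:5]=[CH2:7]>>COC(=O)[C@H:5]1[O:1][S:8][C@@:6](C)(C2OCCO2)[CH2:7]1`.

The step drawn here, read from left to right, is a 1,3-dipolar cycloaddition of a sulfine (a thiocarbonyl oxide) to an alkene.

Two bonds form, C6-C7 and O1-C5. C6-S8 drops to a single bond and C7-C5 drops to a single bond. The product ring holds O1, S8, C6, C7 and C5. At the transition state the reacting atoms form a ring of five atoms, endo and s-cis.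

The forecaster judged sulfines to be moderately reactive. It reasoned that the methyl and dioxolane groups on C6 would raise the barrier somewhat. The forecaster expected a clearly exothermic step because two pi bonds would be traded for two sigma bonds. It also reasoned that the gain would fall short of an all-carbon cycloaddition, since the sulfur-oxygen bond and the weak ring bonds would give back less.

So how high is the climb? For these notes, unless something else is named, an energy here is an electronic energy at ωB97M-V/def2-TZVP on geometries from B3LYP-D3(BJ)/def2-SVP in the gas phase, and a barrier is counted from the separated molecules. The calculation lands on a barrier of 19.0 kcal/mol in electronic energy above the separated molecules at ωB97M-V/def2-TZVP//B3LYP-D3(BJ)/def2-SVP in the gas phase. The blind forecast of 18.0 kcal/mol for the barrier in electronic energy above the separated molecules at ωB97M-V/def2-TZVP//B3LYP-D3(BJ)/def2-SVP in the gas phase was 1.0 kcal/mol too low, which counts as a hit.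

Now the kind of energy, starting from that bare electronic figure. Zero-point energy brings a barrier of 20.9 kcal/mol in electronic energy with zero-point energy above the separated molecules at ωB97M-V/def2-TZVP//B3LYP-D3(BJ)/def2-SVP in the gas phase. The enthalpy of activation is the heat content of the saddle point minus that of the separated molecules, counting the electronic energy plus the zero-point and thermal terms. Enthalpy comes out as a barrier of 19.9 kcal/mol in enthalpy above the separated molecules at ωB97M-V/def2-TZVP//B3LYP-D3(BJ)/def2-SVP in the gas phase. Free energy opens with a barrier of 35.4 kcal/mol in free energy (harmonic, 1 atm) above the separated molecules at ωB97M-V/def2-TZVP//B3LYP-D3(BJ)/def2-SVP in the gas phase. Going from electronic energy to free energy (harmonic, 1 atm) at B3LYP-D3(BJ)/def2-SVP in the gas phase raises the barrier, counted from the separated molecules, by 16.4 kcal/mol. The low modes enter next, with a barrier of 35.7 kcal/mol in free energy (low modes after Grimme, 1 atm) above the separated molecules at ωB97M-V/def2-TZVP//B3LYP-D3(BJ)/def2-SVP in the gas phase. The standard state comes after that, giving a barrier of 33.5 kcal/mol in free energy (harmonic, 1 M) above the separated molecules at ωB97M-V/def2-TZVP//B3LYP-D3(BJ)/def2-SVP in the gas phase. Both changes at once give a barrier of 33.8 kcal/mol in free energy (low modes after Grimme, 1 M) above the separated molecules at ωB97M-V/def2-TZVP//B3LYP-D3(BJ)/def2-SVP in the gas phase.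

Next, same geometries, other levels. With the saddle point and the minima on both sides kept as optimised at B3LYP-D3(BJ)/def2-SVP, the barrier in electronic energy above the separated molecules in the gas phase comes to 6.5 kcal/mol at B3LYP-D3(BJ)/def2-SVP, 6.9 kcal/mol at B3LYP-D3(BJ)/6-31G(d), 16.8 kcal/mol at B3LYP-D3(BJ)/def2-TZVP, 12.4 kcal/mol at ωB97X-D/def2-SVP and 19.0 kcal/mol at ωB97M-V/def2-TZVP. Set against the geometry's own level, going from B3LYP-D3(BJ)/def2-SVP to B3LYP-D3(BJ)/6-31G(d)//B3LYP-D3(BJ)/def2-SVP, in electronic energy in the gas phase, moves the barrier, counted from the separated molecules, by 0.4 kcal/mol, which counts as about the same. The second comparison is this: going from B3LYP-D3(BJ)/def2-SVP to B3LYP-D3(BJ)/def2-TZVP//B3LYP-D3(BJ)/def2-SVP, in electronic energy in the gas phase, raises the barrier, counted from the separated molecules, by 10.4 kcal/mol. Then, going from B3LYP-D3(BJ)/def2-SVP to ωB97X-D/def2-SVP//B3LYP-D3(BJ)/def2-SVP, in electronic energy in the gas phase, raises the barrier, counted from the separated molecules, by 5.9 kcal/mol.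

Where does the step lead? The path ends with a reaction energy in electronic energy between the minima at the two ends of the path at B3LYP-D3(BJ)/def2-SVP in the gas phase that comes to -30.2 kcal/mol. The calculation also has a reaction energy in electronic energy between the minima at the two ends of the path at ωB97M-V/def2-TZVP//B3LYP-D3(BJ)/def2-SVP in the gas phase that comes to -27.0 kcal/mol. Its two sides show a reaction energy in electronic energy between the separate, relaxed molecules of the two sides at ωB97M-V/def2-TZVP//B3LYP-D3(BJ)/def2-SVP in the gas phase that comes to -35.7 kcal/mol. The blind forecast of -22.0 kcal/mol for the reaction energy in electronic energy between the separate, relaxed molecules of the two sides at ωB97M-V/def2-TZVP//B3LYP-D3(BJ)/def2-SVP in the gas phase was 13.7 kcal/mol too high.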